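`CN(C)C(=O)[C@]1(C)C[C@H:7]2[C:9](=O)[O:8][C@@H:4]1[CH:1]=[CH:3]2`

Take C7-C9 and C4-O8: those are the two bonds you have to break in this reaction, `CN(C)C(=O)[C@]1(C)C[C@H:7]2[C:9](=O)[O:8][C@@H:4]1[CH:1]=[CH:3]2>>O=[C:9]=[O:8].CN(C)C(=O)[C@]1(C)C[CH:7]=[CH:3][CH:1]=[CH:4]1`. As drawn, from left to right, this step is a retro-Diels-Alder loss of carbon dioxide from the bicyclic adduct of a 2-pyrone and an alkene.

What is the reactant, `CN(C)C(=O)[C@]1(C)C[C@@H:7]2[CH:3]=[CH:1][C@H:4]1[O:8][C:9]2=O`, as drawn? It is a bicycle with two bridgehead carbons, C7 and C4, each bearing one hydrogen. Three bridges of two atoms join them. One bridge is C9 and O8: C9 is bonded to C7 and holds a carbonyl oxygen, and O8 links C9 to C4. Another is the alkene, with C1 on C4 and C3 on C7. The remaining bridge is all carbon: a methylene group on C7 and a quaternary carbon on C4.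

What sits on that quaternary carbon? A methyl group and the dimethylamide group, attached through its carbonyl carbon. No bond to either group changes. The three stereocentres of the reactant are C7, C4 and the quaternary carbon.

Which bonds change between the labelled atoms? C7-C9 breaks and C4-O8 breaks, which removes the bridge from the bicycle. O8-C9 rises to a double bond, and C9 with its two oxygens now makes up carbon dioxide, `O=C=O`. In the carbon framework, C7-C3 rises to a double bond, C1-C4 rises to a double bond, and C3-C1 drops to a single bond. Every hydrogen stays on its carbon, and no atom carries a formal charge on either side.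

What is new in `CN(C)C(=O)[C@@]1(C)[CH:4]=[CH:1][CH:3]=[CH:7]C1`? A six-membered carbon ring now holds a conjugated diene, and C7 and C4 each bear one hydrogen and no bond to the lost bridge. The quaternary carbon remains the one stereocentre.

Counted from the reactant at its lowest located minimum; in this class one molecule passes through the saddle point; all at B3LYP-D3(BJ)/def2-SVP, geometries and harmonic frequencies too, as an ideal gas at 298.15 K and 1 atm. A Gibbs free energy of activation adds to the electronic barrier the changes in zero-point energy, thermal enthalpy and, times minus the temperature, entropy. The barrier goes from 34.6 kcal/mol in electronic energy to 31.5 kcal/mol in free energy: by -3.1 kcal/mol. By itself the entropy term is -0.9 kcal/mol: on one molecule's way to the saddle point, translation and nearly all rotation stay as they were. 59 reactions counted for the class: a median correction of -3.1 kcal/mol, four in five between -3.6 kcal/mol and -2.7 kcal/mol; here it lies inside that range. Among these reactions a correction of -3.1 kcal/mol brought the electronic barrier to the one in free energy, within a margin of 0.5 kcal/mol, in at least four cases in five. For this reaction the median correction gives 31.5 kcal/mol, the computed barrier 31.5 kcal/mol: a gap of 0.0 kcal/mol, inside the margin. On the same geometries the more reliable ωB97M-V/def2-TZVP gives this step an electronic barrier of 42.8 kcal/mol.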